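`[H]/[N:3]=[NH+:7]/[CH-:8]C.N[CH2:5]O`

The bonds to be made are C5-C8 and N3-H5, and the bond to be broken is C5-H5, in the reaction `[H]/[N:3]=[NH+:7]/[CH-:8]C.N[CH2:5]O>>C[CH:8]([NH:7][NH2:3])[CH:5](N)O`. The class of this step gathers steps that start from two molecules, drawn from a public data set and recomputed at one level, in each of which, as here, a carbon-carbon bond forms, a hydrogen-nitrogen bond forms, a carbon-hydrogen bond breaks and a nitrogen-nitrogen double bond becomes a single bond. The sorting looks at the changing bonds and at which of them share an atom, at nothing beyond in the molecules; the members hold up to 9 non-hydrogen atoms.

What does the chain molecule bring? It is an open chain of four heavy atoms. N3 carries one hydrogen and a double bond to N7. N7 carries one hydrogen and a formal positive charge, and a single bond joins it to C8. C8 carries one hydrogen, a methyl group and a formal negative charge.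

What does its partner bring? This molecule holds a single carbon, C5. C5 carries an amino group, a hydroxyl group and two hydrogens, and one of those two is H5.

Where do the two molecules meet? They meet at two places: C5 meets C8 at one end of the chain, and H5 meets N3 at the other. N7-N3 drops to a single bond. At the saddle point the reacting atoms C5, C8, N7, N3 and H5 form a ring of five atoms.

What is new in the product? Two molecules have become one, with a new carbon-carbon link, and the formal charges are gone. C8 now bears C5, C5 has one hydrogen left, and N3 bears two hydrogens.

The two barriers are taken from the separated molecules; one level serves throughout, B3LYP-D3(BJ)/def2-SVP in the gas phase, for geometries and harmonic frequencies too; in this class two molecules meet at the saddle point. At absolute zero the vibrations still hold energy, the zero-point energy; its change up to the saddle point corrects the electronic barrier. This step's barrier goes from 33.4 kcal/mol in electronic energy to 32.3 kcal/mol with zero-point energy: by -1.1 kcal/mol. 36 steps of the class are counted: their median correction is -1.1 kcal/mol, and four of five run from -2.0 kcal/mol to -0.4 kcal/mol; this step's correction lies inside that range. On a further step of the class take 1.1 kcal/mol off the electronic barrier and keep a margin of 0.9 kcal/mol: that held in at least four of five counted steps. Here: 32.3 kcal/mol with the median correction, 32.3 kcal/mol by the calculation: 0.0 kcal/mol apart, inside the margin.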